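`c1ccc([CH:2]=[N+:5]=[N-:6])cc1.C1CC1[C:9]#[CH:1]`

I start with what stays put. Both reactions use the same alkyne, `[CH:1]#[C:9]C1CC1`, with its cyclopropyl ring on C9 and a hydrogen on C1. Both also use a diazo compound with the chain C2, N5, N6. The core of the change is identical in the two drawings. The phenyl member runs `c1ccc([CH:2]=[N+:5]=[N-:6])cc1.C1CC1[C:9]#[CH:1]>>c1ccc([C@H:2]2[N:5]=[N:6][CH:1]=[C:9]2C2CC2)cc1`. The hydrogen member runs `[CH2:2]=[N+:5]=[N-:6].C1CC1[C:9]#[CH:1]>>C1CC1[C:9]1=[CH:1][N:6]=[N:5][CH2:2]1`.

I read the bonds off the drawings. C2-C9 forms. N6-C1 forms. C2-N5 drops to a single bond, and C1-C9 drops from a triple to a double bond. N5 stays in the middle of the chain and takes no new partner. The product ring has five atoms: C2, C9, C1, N6 and N5.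

Now the one difference. C2 carries a phenyl group in one member and a hydrogen in its place in the other. C2 gains a bond in this step. The varied group therefore sits directly on a reacting atom. N6-C1 closes at the other end of the chain.

I have four questions. What happens to the barrier? What charge sits on C2 at the transition state? How evenly do the two new bonds change? Where does each step end?

The barrier comes next. Unless something else is named, barriers are counted from the separated molecules and given in electronic energy, in the gas phase, at ωB97M-V/def2-TZVP//B3LYP-D3(BJ)/def2-SVP. From the hydrogen member to the phenyl member the barrier in electronic energy above the separated molecules at ωB97M-V/def2-TZVP//B3LYP-D3(BJ)/def2-SVP in the gas phase goes down by 1.5 kcal/mol, from 18.2 kcal/mol to 16.7 kcal/mol.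

Now I look at each transition state. The bond orders are of Wiberg's kind, in the IAO basis and the charges are IAO charges, at B3LYP-D3(BJ)/def2-SVP. The transition state is early in both members.

The group stands on C2. I go to that atom and ask for its charge. The charge on C2 at the transition state of the phenyl member, -0.13 e, is more positive than that at the transition state of the hydrogen member, -0.29 e.

Then I take the two new bonds, C2-C9 and N6-C1, as a pair. How evenly do they change? The synchronicity at the transition state of the hydrogen member, 0.87, is smaller than that at the transition state of the phenyl member, 0.95.

I check what remains at the transition state, bond progress and the other ring atoms. The two members are about the same in the mean share of their change in bond order that the two forming bonds have made, the charge on N6, the charge on C9 and the charge on C1, all at the transition state.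

I move on to the products. Each member ends in its own five-membered ring. The reaction energy in electronic energy between the separate, relaxed molecules of the two sides at ωB97M-V/def2-TZVP//B3LYP-D3(BJ)/def2-SVP in the gas phase for the hydrogen member, -55.9 kcal/mol, is lower than that for the phenyl member, -52.9 kcal/mol.

I take one more look at the barriers, with the method behind the geometries. The barrier in electronic energy above the separated molecules at B3LYP-D3(BJ)/def2-SVP in the gas phase for the hydrogen member, 15.1 kcal/mol, is higher than that for the phenyl member, 13.3 kcal/mol.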